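How high is the barrier of this step, and which number do I quote when someone says "the barrier"?

Start with what sits around the reacting atoms in the drawing: `CO/[C:1](=[CH:7]/[CH:6]=[CH:2]\[CH:8]=[CH2:9])[CH2:10]C>>CO[C:1](/[CH:7]=[CH:6]\[CH:2]=[CH:8]/[CH3:9])=[CH:10]\C`. C10 carries a methyl group and H10, and its neighbour C1 carries a methoxy group. C9 is the methylene end of the chain, bonded to C8. Across the arrow, H10-C9 forms and H10-C10 breaks. C10-C1, C7-C6 and C2-C8 rise to a double bond, while C1-C7, C6-C2 and C8-C9 drop to a single bond.

The step drawn here, read from left to right, is a [1,7]-sigmatropic hydrogen shift.

Now think about what one might expect from these structures. The forecaster reasoned that the cis internal double bonds should let the chain coil into a helix. The forecaster expected the methoxy group on C1 to help by raising the highest filled orbital of the triene. It thought the methyl on C10 should stabilise the radical-like or cationic character developing at that carbon. For the overall energy, the forecaster argued that an internal double bond bearing a methyl should beat the terminal vinyl group at C8 and C9. It reasoned that more substituted alkenes should be more stable, so the step should run downhill.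

To pin the number down, we need a convention: unless something else is named, an energy here is an electronic energy at ωB97M-V/def2-TZVP on geometries from B3LYP-D3(BJ)/def2-SVP in the gas phase, and a barrier is counted from the reactant at its lowest located minimum. The calculation arrives at a 30.5 kcal/mol barrier in electronic energy above the reactant at its lowest located minimum at ωB97M-V/def2-TZVP//B3LYP-D3(BJ)/def2-SVP in the gas phase. The blind forecast of 23.0 kcal/mol for the barrier in electronic energy above the reactant at its lowest located minimum at ωB97M-V/def2-TZVP//B3LYP-D3(BJ)/def2-SVP in the gas phase came out 7.5 kcal/mol too low.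

Side by side, the barrier in electronic energy above the reactant at its lowest located minimum in the gas phase, always with the saddle point and the minima on both sides as optimised at B3LYP-D3(BJ)/def2-SVP, comes to 24.0 kcal/mol at B3LYP-D3(BJ)/def2-SVP, 28.4 kcal/mol at M06-2X/6-311+G(d,p), 27.7 kcal/mol at M06-2X/6-31G(d), 28.4 kcal/mol at ωB97X-D/def2-TZVP and 30.5 kcal/mol at ωB97M-V/def2-TZVP.

Now take the shifts one at a time. Going from B3LYP-D3(BJ)/def2-SVP to M06-2X/6-31G(d)//B3LYP-D3(BJ)/def2-SVP, in electronic energy in the gas phase, raises the barrier, counted from the reactant at its lowest located minimum, by 3.7 kcal/mol. Going from B3LYP-D3(BJ)/def2-SVP to M06-2X/6-311+G(d,p)//B3LYP-D3(BJ)/def2-SVP, in electronic energy in the gas phase, raises the barrier, counted from the reactant at its lowest located minimum, by 4.4 kcal/mol. Likewise, going from B3LYP-D3(BJ)/def2-SVP to ωB97X-D/def2-TZVP//B3LYP-D3(BJ)/def2-SVP, in electronic energy in the gas phase, raises the barrier, counted from the reactant at its lowest located minimum, by 4.4 kcal/mol.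

Where the step leads comes last. The path has a reaction energy in electronic energy between the minima at the two ends of the path at B3LYP-D3(BJ)/def2-SVP in the gas phase that comes to 0.9 kcal/mol. The step shows a reaction energy in electronic energy between the minima at the two ends of the path at ωB97M-V/def2-TZVP//B3LYP-D3(BJ)/def2-SVP in the gas phase that comes to 0.8 kcal/mol. The calculation yields a reaction energy in electronic energy between the separate, relaxed molecules of the two sides at ωB97M-V/def2-TZVP//B3LYP-D3(BJ)/def2-SVP in the gas phase that comes to 3.7 kcal/mol. The blind forecast of -4.0 kcal/mol for the reaction energy in electronic energy between the separate, relaxed molecules of the two sides at ωB97M-V/def2-TZVP//B3LYP-D3(BJ)/def2-SVP in the gas phase came out 7.7 kcal/mol too low.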